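`CC(C)/[CH:5]=[S+:7]/[O-:4].CCC[CH:8]=[CH2:1]`

Notes to self: one saddle point, many barriers. Read the drawing first. C5 carries an isopropyl group and one hydrogen and is double-bonded to S7, which holds O4. S7 has the formal plus charge and O4 the formal minus. On the other partner, C8 carries a propyl chain and C1 is a bare methylene end. The step as drawn: `CC(C)/[CH:5]=[S+:7]/[O-:4].CCC[CH:8]=[CH2:1]>>CCC[C@H:8]1[O:4][S:7][C@H:5](C(C)C)[CH2:1]1`.

The step drawn here, read from left to right, is a 1,3-dipolar cycloaddition of a sulfine (a thiocarbonyl oxide) to an alkene.

Two bonds form, C5-C1 and O4-C8, closing a five-membered ring of C1, C5, S7, O4 and C8. C5-S7 and C1-C8 each drop to a single bond.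

The forecaster reasoned that an alkene with only alkyl groups would be an unactivated partner. The isopropyl group on C5 should add some hindrance. The forecaster thought that a weak carbon-sulfur pi bond would make the sulfine a reactive dipole. For the reaction energy, trading that pi bond and the carbon-carbon pi bond for two ordinary sigma bonds should be downhill. The forecaster expected the charge-separated sulfur-oxygen linkage to become a normal single bond, and it judged the ring to be a comfortable place to end.

Before any number, the convention: unless something else is named, an energy here is an electronic energy at ωB97M-V/def2-TZVP on geometries from B3LYP-D3(BJ)/def2-SVP in the gas phase, and a barrier is counted from the separated molecules. The path computed for this step runs through the exo saddle point, though the endo one is lower in energy. The calculation arrives at a barrier in electronic energy above the separated molecules at ωB97M-V/def2-TZVP//B3LYP-D3(BJ)/def2-SVP in the gas phase that comes to 18.6 kcal/mol. The blind forecast of 18.0 kcal/mol for the barrier in electronic energy above the separated molecules at ωB97M-V/def2-TZVP//B3LYP-D3(BJ)/def2-SVP in the gas phase lies 0.6 kcal/mol under the calculated value and counts as a hit.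

Now walk through the kinds of energy for this same saddle point. With zero-point energy included, the figure is a barrier in electronic energy with zero-point energy above the separated molecules at ωB97M-V/def2-TZVP//B3LYP-D3(BJ)/def2-SVP in the gas phase that comes to 20.1 kcal/mol.

The enthalpy of activation is the heat-content difference between the saddle point and the starting molecules, with thermal terms included on top of the electronic and zero-point energies.

For this step that means a barrier in enthalpy above the separated molecules at ωB97M-V/def2-TZVP//B3LYP-D3(BJ)/def2-SVP in the gas phase that comes to 19.5 kcal/mol. Free energy with plain harmonic modes gives a barrier in free energy (harmonic, 1 atm) above the separated molecules at ωB97M-V/def2-TZVP//B3LYP-D3(BJ)/def2-SVP in the gas phase that comes to 32.7 kcal/mol. Treating the low modes after Grimme gives a barrier in free energy (low modes after Grimme, 1 atm) above the separated molecules at ωB97M-V/def2-TZVP//B3LYP-D3(BJ)/def2-SVP in the gas phase that comes to 33.7 kcal/mol. Next, the standard state: the harmonic treatment gives a barrier in free energy (harmonic, 1 M) above the separated molecules at ωB97M-V/def2-TZVP//B3LYP-D3(BJ)/def2-SVP in the gas phase that comes to 30.8 kcal/mol. Its counterpart with the low modes after Grimme is a barrier in free energy (low modes after Grimme, 1 M) above the separated molecules at ωB97M-V/def2-TZVP//B3LYP-D3(BJ)/def2-SVP in the gas phase that comes to 31.8 kcal/mol.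

Now the zero. The two partners also form a complex at the reactant end of the path, and that minimum is a starting point of its own. Counted from it, the calculation has a barrier in electronic energy above the complex of the two partners at ωB97M-V/def2-TZVP//B3LYP-D3(BJ)/def2-SVP in the gas phase that comes to 22.0 kcal/mol. With the low modes after Grimme, the same zero gives a barrier in free energy (low modes after Grimme, 1 atm) above the complex of the two partners at ωB97M-V/def2-TZVP//B3LYP-D3(BJ)/def2-SVP in the gas phase that comes to 25.0 kcal/mol.

The method used for the geometries can compare the two zeros as well. Counted from the complex of the two partners the barrier in electronic energy at B3LYP-D3(BJ)/def2-SVP in the gas phase is 6.0 kcal/mol higher than counted from the separated molecules. Keep basis-set superposition in mind: with a double-zeta basis, partners that sit close use each other's basis functions, so the complex and the saddle point both come out a few kcal/mol too low relative to the separated molecules.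

Last, where the step leads. The step shows a reaction energy in electronic energy between the separate, relaxed molecules of the two sides at ωB97M-V/def2-TZVP//B3LYP-D3(BJ)/def2-SVP in the gas phase that comes to -38.0 kcal/mol. The blind forecast of -26.0 kcal/mol for the reaction energy in electronic energy between the separate, relaxed molecules of the two sides at ωB97M-V/def2-TZVP//B3LYP-D3(BJ)/def2-SVP in the gas phase lies 12.0 kcal/mol over the calculated value. It also shows a reaction energy in electronic energy between the minima at the two ends of the path at ωB97M-V/def2-TZVP//B3LYP-D3(BJ)/def2-SVP in the gas phase that comes to -34.5 kcal/mol. The geometry method reports a reaction energy in electronic energy between the minima at the two ends of the path at B3LYP-D3(BJ)/def2-SVP in the gas phase that comes to -40.6 kcal/mol.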